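`[H]/N=[C:5](\[NH:7][C:1]#N)[NH:3]N`

The bonds to be made and broken all join the four labelled atoms C1, N3, C5 and N7 of the reaction `[H]/N=[C:5](\[NH:7][C:1]#N)[NH:3]N>>N#[C:1][NH:3]N.N=[C:5]=[NH:7]`. In this step a carbon-nitrogen bond forms, two carbon-nitrogen bonds break and a carbon-nitrogen single bond becomes a double bond; the steps of its class, steps that start from one molecule, taken from a public data set and computed anew, all share this pattern of bonds between the same elements. Of a structure only the changing bonds, and which of them have an atom in common, decide on membership; 10 non-hydrogen atoms is the largest member's size. The reactant is one open-chain molecule with C5 at its centre, bonded to three nitrogen atoms. One of these is an unlabelled imine nitrogen, held to C5 by a double bond and bearing one hydrogen. The second, N7, bears one hydrogen and links C5 to C1, the carbon of a cyano group, whose triple bond runs to an unlabelled terminal nitrogen. The third, N3, bears one hydrogen and a terminal amino group. In the reactant N3 and C1 stand apart, with C5 and N7 between them. The new bond N3-C1 forms. N7-C1 breaks and N3-C5 breaks, and N7-C5 rises to a double bond. At the saddle point C1, N3, C5 and N7 make up a ring of four atoms. One molecule comes apart into two products. In the first product N3 bears the cyano group where it bore C5. The second product is a carbodiimide, with C5 between two double bonds, one to N7 and one to the imine nitrogen. Geometries from B3LYP-D3(BJ)/def2-SVP; on them electronic energies in the gas phase, barriers from the minimum at the reactant end of the path. At B3LYP-D3(BJ)/def2-SVP this step's barrier is 58.5 kcal/mol, at ωB97M-V/def2-TZVP 57.6 kcal/mol: a move by -0.9 kcal/mol. Among the 162 steps of its class computed alike the median move is +0.1 kcal/mol; between -2.4 kcal/mol and +4.5 kcal/mol lie eight of ten: this step lies inside that span. The class's median move is small, +0.1 kcal/mol, so it is the allowance that counts; the barrier at ωB97M-V/def2-TZVP of a next step computed alike is estimated by its barrier at B3LYP-D3(BJ)/def2-SVP with the class's median added, give or take 4.4 kcal/mol: the sum lay that near in eight of ten or more of the steps counted. 0.9 kcal/mol is this step's miss with nothing added, 1.0 kcal/mol its miss with the median added (58.5 kcal/mol gives 58.6 kcal/mol, against 57.6 kcal/mol at ωB97M-V/def2-TZVP); the second is within the allowance; on this step the median added makes the miss larger, not smaller. This step belongs to the 162 steps counted.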